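A: Read the groups off `S1C(=C(C(=O)O)N2[C@H]1[CH:5]CC2=O)[C@H]1CCCO1.C(#N)[CH:7]=[CH2:1]>>[C@@H:5]1([C@@H]2N(C(C1)=O)C(C(=O)O)=C(S2)[C@H]1CCCO1)[CH2:1][CH:7]C#N`. C5 is a ring carbon with one hydrogen and an unpaired electron. Its neighbours are a methylene and the ring carbon that bears sulfur and nitrogen. C1 is the methylene end of the alkene, and C7 carries the cyano group.

B: What class of step is that?

A: The change drawn is an attack of a carbon radical on an alkene bearing an acceptor group.

B: Which bonds change?

A: C5-C1 forms as the one new bond, and C1-C7 drops to a single bond. In the product, C7 carries the unpaired electron.

B: What would one expect from the structures alone?

A: The forecaster reasoned that the new sigma bond should outweigh the lost pi bond. It thought the cyano group should delocalise the radical at C7, and it expected a clearly exothermic step with an early transition state. The forecaster assumed a polar match between a nucleophilic radical and a good acceptor, which should favour a low barrier. The forecaster thought the ring carbon bearing sulfur and nitrogen would slightly reduce the nucleophilicity of C5. The forecaster expected soft modes between the partners to stiffen at the saddle point, which should add a little to the barrier. It expected a long forming bond at such an early saddle point.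

B: So what does the geometry look like at the top?

A: The calculation returns a C5-C1 distance of 2.30 Å at the transition state and C1-C7 measuring 1.35 Å in the transition structure. The guess of 2.30 Å for C5-C1 proved right to the printed digit.

B: And C1-C7 in the two minima?

A: The optimised structures show C1-C7 measuring 1.33 Å at the path's start and C1-C7 measuring 1.49 Å at the path's end.

B: How large is the barrier?

A: The measure is gas-phase free energy (Grimme's treatment of low modes, 298 K, 1 atm), from the complex of both partners. Behind both geometries and energies stands OrbMol v2, which is a neural network potential. This step has an 11.7 kcal/mol barrier. The blind guess of 7.5 kcal/mol for the barrier proved 4.2 kcal/mol too low. One conformer and arrangement of the partners was followed, and a lower one is not ruled out.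

B: And the overall energy of the step?

A: It comes out with a reaction energy of -20.8 kcal/mol, between the path's two minima. The potential approximates ωB97M-V/def2-TZVPD.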